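What has to be made and broken in `Cl[C:3]#[N+:5][O-:8].COC(=O)[C:9]#[C:2]C(C)(C)C>>COC(=O)[c:9]1[o:8][n:5][c:3](Cl)[c:2]1C(C)(C)C`, and how does its barrier depend on the way it is calculated?

Two bonds have to be made, C3-C2 and O8-C9, and no bond is severed outright. As drawn, from left to right, this step is a 1,3-dipolar cycloaddition of a nitrile oxide to an alkyne.

Take the two molecules in turn. The nitrile oxide, `[O-:8][N+:5]#[C:3]Cl`, is a short chain: a chlorine atom on C3, C3 joined to N5 by a triple bond, and N5 joined to the terminal oxygen O8 by a single bond. Formal charges stand on this chain, plus on N5 and minus on O8. The alkyne, `COC(=O)[C:9]#[C:2]C(C)(C)C`, has its triple bond between C9 and C2. C9 bears a methyl ester group, attached through the carbonyl carbon, and C2 bears a tert-butyl group, attached through its quaternary carbon. Neither alkyne carbon carries a hydrogen.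

Now pair the ends. C3 bonds to C2, the alkyne carbon with the tert-butyl group, and O8 bonds to C9, the alkyne carbon with the ester group. At the saddle point, C3, N5, O8, C9 and C2 form a ring of five atoms. C3-N5 drops to a double bond, and C2-C9 drops to a double bond as well, while N5 and O8 stay linked to each other.

The product, `COC(=O)[c:9]1[o:8][n:5][c:3](Cl)[c:2]1C(C)(C)C`, has a new five-membered ring with oxygen and nitrogen side by side. In it C3 bears the chlorine, C2 the tert-butyl group and C9 the ester group, and the formal charges are gone.

On geometries from B3LYP-D3(BJ)/def2-SVP throughout: electronic energies in the gas phase, with barriers from the separated molecules. At B3LYP/def2-SVP this step's barrier is 15.3 kcal/mol, at B3LYP-D3(BJ)/def2-SVP 7.2 kcal/mol: a move by -8.1 kcal/mol. Among the 107 steps of its class computed alike the median move is -6.7 kcal/mol; between -8.5 kcal/mol and -5.2 kcal/mol lie eight of ten: this step lies inside that span. A next step of this class computed alike: its barrier at B3LYP/def2-SVP plus the class's median, give or take 1.8 kcal/mol, is what to expect at B3LYP-D3(BJ)/def2-SVP: it held in eight of ten or more of these steps. Held against this step: the sum, 8.6 kcal/mol, lies 1.4 kcal/mol from the barrier at B3LYP-D3(BJ)/def2-SVP, 7.2 kcal/mol: inside the allowance.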